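The bonds to be made and broken are read from the labelled atoms of the reaction `N#C[C:8]1=[C:7](C#N)[C@H:3]2[CH2:9][CH2:1][C@@H:4]1[CH:11]=[C:5]2C=O>>N#C[c:8]1[c:7](C#N)[cH:3][c:5](C=O)[cH:11][cH:4]1.[CH2:9]=[CH2:1]`. As drawn, from left to right, this step is a retro-Diels-Alder loss of an alkene from a bicyclooctadiene to an arene. C3-C9 and C4-C1 are the two bonds that break, and no pair of atoms unbonded in the reactant is joined on the product side. In the reactant, C3 and C4 are the bridgehead carbons, each carrying one hydrogen. Three bridges of two carbons link them: the double bond C7-C8, with a cyano group on each carbon; the double bond C11-C5, with a formyl group on C5 and a hydrogen on C11; and the saturated bridge C1-C9, made of two methylene carbons. C3 is bonded to C7, C5 and C9, and C4 is bonded to C8, C11 and C1. With C3-C9 and C4-C1 gone, the bridge leaves as ethene, the second product, in which C1-C9 rises to a double bond. The first product is the arene, whose six-membered ring runs through C8, C7, C3, C5, C11 and C4. In this ring C3 carries its hydrogen between the cyano-bearing C7 and the formyl-bearing C5. C3-C7, C3-C5, C8-C4, C4-C11, C7-C8 and C11-C5 are drawn there as arene ring bonds. Each reaction energy is taken between the separate, relaxed molecules of the two sides; the geometries come from B3LYP-D3(BJ)/def2-SVP and stay the same at both levels; the comparison is of electronic energies in the gas phase. For this step the calculation gives a reaction energy of -1.0 kcal/mol at B3LYP/def2-SVP and of 6.5 kcal/mol at B3LYP-D3(BJ)/def2-SVP: the reaction energy shifts by +7.5 kcal/mol; so the reaction energy changes sign with the level. Within the class, over 149 counted steps, the shift has its median at +8.0 kcal/mol; +7.2 kcal/mol to +9.4 kcal/mol holds eight of ten; this step is among those counted and lies inside that span. With a further step of this class in hand, add 8.0 kcal/mol to the value at B3LYP/def2-SVP, and the result estimates that step's reaction energy at B3LYP-D3(BJ)/def2-SVP, with a margin of 1.4 kcal/mol, that span's farthest reach from its median; what the margin covers is the shift's spread among the counted steps, not the error of either level. On this step: -1.0 kcal/mol plus 8.0 kcal/mol gives 7.0 kcal/mol, where B3LYP-D3(BJ)/def2-SVP gives 6.5 kcal/mol; the difference, 0.5 kcal/mol, is inside the margin.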